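Take the bonds that have to be made and broken in `COc1ccc([C:6]#[N+:5][N-:4]C)cc1.Br[C:8]#[CH:9]>>COc1ccc(-[c:6]2[n:5][n:4](C)[c:8](Br)[cH:9]2)cc1`, and read them off the labels. What has to be made? Two bonds form, C6-C9 and N4-C8. What has to break? Nothing breaks outright: every atom of the two partners is still there in the product.

Now look at where those labels sit. In `C[N-:4][N+:5]#[C:6]c1ccc(OC)cc1` a para-methoxyphenyl group stands on C6, C6 is joined by a triple bond to N5, and N5 is joined by a single bond to N4, which carries a methyl group. You can read the formal charges off the drawing: plus on N5, minus on N4. The chain of C6, N5 and N4 has two ends, C6 and N4, and these are the two atoms that take up the new bonds.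

The other partner, `[CH:9]#[C:8]Br`, is a pair of carbons joined by a triple bond: C8 carries the bromine and C9 carries the hydrogen. Which end meets which? In the product as drawn, C9 is bonded to C6 and C8 is bonded to N4. So the bromine stands on the carbon next to the nitrogen with the methyl group, and the hydrogen stands on the carbon next to the one with the aryl group.

What comes out is `COc1ccc(-[c:6]2[cH:9][c:8](Br)[n:4](C)[n:5]2)cc1`, a pyrazole, whose ring of five atoms runs C6, N5, N4, C8, C9 and back to C6. C6-N5 and C9-C8, drawn as triple bonds in the partners, are ring bonds in the product. The formal charges on N5 and N4 are gone from the drawing.

And the saddle point between the two? There the reacting atoms form a ring of five atoms. How high is the way up to it?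

Each number in a solvent rests on single points at the gas-phase geometries, in electronic energy at B3LYP-D3(BJ)/def2-SVP, and is set against the gas phase; the barrier is counted from the complex of the two partners; up to 0.5 kcal/mol counts as about the same. For this step the calculation gives a barrier of 6.9 kcal/mol in the gas phase. In acetonitrile the conductor-like model raises the barrier by 0.3 kcal/mol and SMD raises it by 0.2 kcal/mol: both count as about the same as in the gas phase. In toluene the conductor-like model raises the barrier by 0.2 kcal/mol and SMD raises it by 0.2 kcal/mol: both count as about the same as in the gas phase. Between the two solvents in the conductor-like model the barrier differs by 0.1 kcal/mol, which counts as about the same. Charges are IAO charges. The labelled atoms are C6, N5 and N4 of the one partner and C8 and C9 of the other; at them C6-C9 and N4-C8 form, and the bond order falls at N5-N4, C6-N5 and C9-C8. Signs aside, the labelled atoms bear 0.17 e less charge at the transition state than at the reactant end of the path. Take 100 steps computed alike whose labelled atoms bear over 0.10 e less charge, signs aside, at the transition state: acetonitrile in the conductor-like model lowers the barrier in 31 of them, leaves it about the same in 36 and raises it in 33; this step is among the 36 with about the same barrier; in SMD acetonitrile leaves this step's barrier about the same.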